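`COC(=O)[c:3]1nc[cH:1][n:5][n:6]1.Br[C:8]#[CH:4]`

The bonds to be made are C3-C8 and C1-C4, and the bonds to be broken are C3-N6 and N5-C1, in this reaction: `COC(=O)[c:3]1nc[cH:1][n:5][n:6]1.Br[C:8]#[CH:4]>>COC(=O)[c:3]1nc[cH:1][cH:4][c:8]1Br.[N:5]#[N:6]`.

The step drawn here, read from left to right, is a Diels-Alder reaction of a triazine or pyridazine with an alkyne in which dinitrogen leaves in the same kinetic step. From the saddle point the path followed at this level leads down to the aromatic ring and dinitrogen and passes the bicyclic adduct's geometry without stopping at a minimum.

What are the two molecules on the left? The first, `COC(=O)c1nccnn1`, is the methyl ester of a triazine, a six-membered ring with three nitrogen atoms. The second, `C#CBr`, is bromoacetylene, an alkyne of two carbon atoms.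

What are the two molecules on the right? The first, `COC(=O)c1ncccc1Br`, is the methyl ester of a bromopyridine, a six-membered ring with one nitrogen atom. The second, `N#N`, is dinitrogen.

What sits at the reacting atoms? C3 bears the ester group, and C1 bears a hydrogen atom. In the alkyne, C8 bears the bromine atom and C4 a hydrogen atom. N5 and N6 carry no substituent.

What is joined to what on the product side? C3-C8 links the carbon with the ester group to the carbon with the bromine atom, and these two stand next to each other in the pyridine. C1-C4 links the two carbon atoms that bear hydrogen. C8-C4, a triple bond in the alkyne, is drawn as a ring bond of the pyridine. N5 and N6 are joined to each other in dinitrogen by a bond drawn triple.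

The geometries come from B3LYP-D3(BJ)/def2-SVP and stay the same at both levels; electronic energies in the gas phase are used throughout; a reaction energy is the difference between the separate, relaxed molecules of the two sides. At M06-2X/def2-TZVP this step's reaction energy is -106.3 kcal/mol; at ωB97M-V/def2-TZVP it is -107.9 kcal/mol; the shift is -1.6 kcal/mol. For this class (156 counted steps), shifts run from -2.0 kcal/mol to -0.8 kcal/mol in eight cases of ten, with a median of -1.3 kcal/mol; this step is among those counted and lies inside that span. With a further step of this class in hand, the estimate of the reaction energy at ωB97M-V/def2-TZVP is the value at M06-2X/def2-TZVP less 1.3 kcal/mol, usually to within 0.7 kcal/mol (how far that span reaches from its median); what the margin covers is the shift's spread among the counted steps, not the error of either level. Worked on this step, -106.3 kcal/mol less 1.3 kcal/mol makes -107.6 kcal/mol, where ωB97M-V/def2-TZVP gives -107.9 kcal/mol; the difference, 0.3 kcal/mol, is inside the margin.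

How often such an estimate holds was counted on some computed cases of the class; for further cases it may hold less often.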